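`CC(C)(C)[C:5]([S:8][CH2:2][CH:3]=[CH2:7])=[CH2:4]`

What does exchanging the tert-butyl group on C5 for a trimethoxysilyl group do to this rearrangement?

Let's begin with the drawing. The tert-butyl member runs as `CC(C)(C)[C:5]([S:8][CH2:2][CH:3]=[CH2:7])=[CH2:4]>>CC(C)(C)[C:5](=[S:8])[CH2:4][CH2:7][CH:3]=[CH2:2]`. The trimethoxysilyl member starts from `[CH2:7]=[CH:3][CH2:2][S:8][C:5](=[CH2:4])[Si](OC)(OC)OC` and differs in that one group. C5 carries three things: the sulfur S8, the methylene end C4 and the varied group. Now find the bonds that must change. C4-C7 forms and S8-C2 breaks, in a ring of six atoms that takes the chair shape at the transition state. C5-S8 rises to a double bond, and C4-C5 drops to a single bond. At the allyl end, C2-C3 rises to a double bond, and C3-C7 drops to a single bond. C5 belongs to that ring, yet neither C4-C7 nor S8-C2 ends on it. The varied group therefore stands next to one end of each bond.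

Before any calculation, the forecaster reasoned that the electronics of the group would decide the matter. It thought an electropositive silicon would push density onto C5 and into the vinyl sulfide half. It also argued that silicon's antibonding orbitals would accept density from the developing thiocarbonyl system. The three methoxy groups were expected to strengthen that acceptor role. The forecaster concluded that the trimethoxysilyl member would have the lower barrier, and it guessed a definite gap.

The setting, unless another is named: electronic energy, ωB97M-V/def2-TZVP//B3LYP-D3(BJ)/def2-SVP, the gas phase, with a barrier measured from the reactant at its lowest located minimum. The blind forecast that the trimethoxysilyl member would have the lower barrier holds: the barrier in electronic energy above the reactant at its lowest located minimum at ωB97M-V/def2-TZVP//B3LYP-D3(BJ)/def2-SVP in the gas phase for the tert-butyl member, 25.9 kcal/mol, is higher than that for the trimethoxysilyl member, 23.9 kcal/mol. On the size of the gap, the blind forecast of 2.0 kcal/mol for the gap by which the trimethoxysilyl member would lie below the other, both barriers taken in electronic energy above the reactant at its lowest located minimum at ωB97M-V/def2-TZVP//B3LYP-D3(BJ)/def2-SVP in the gas phase, came out exactly right, which counts as a hit. Stated from one member to the other, the barrier in electronic energy above the reactant at its lowest located minimum at ωB97M-V/def2-TZVP//B3LYP-D3(BJ)/def2-SVP in the gas phase of the trimethoxysilyl member lies 2.0 kcal/mol below that of the tert-butyl member.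

Now take each transition state in turn. The charges are IAO charges and the bond orders are of Wiberg's kind, in the IAO basis, at B3LYP-D3(BJ)/def2-SVP. Start with the two bonds that the drawing named, C4-C7 and S8-C2, and with the allyl carbons C2 and C7. The two members are about the same in the share of its change in bond order that C4-C7 has made, the share of its change in bond order that S8-C2 has made, the charge on C2 and the charge on C7, all at the transition state. As for the position along the path, the transition state is central in both members.

Next, look at the two neighbours of C5. On the carbon neighbour, the charge on C4 at the transition state of the tert-butyl member, -0.26 e, is more negative than that at the transition state of the trimethoxysilyl member, -0.22 e. On the sulfur neighbour, the charge on S8 at the transition state of the tert-butyl member, -0.07 e, is more negative than that at the transition state of the trimethoxysilyl member, -0.03 e.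

Then comes the end of the step, `[CH2:2]=[CH:3][CH2:7][CH2:4][C:5](=[S:8])C(C)(C)C` in one member and `[CH2:2]=[CH:3][CH2:7][CH2:4][C:5](=[S:8])[Si](OC)(OC)OC` in the other, each with a carbon-sulfur double bond at C5. The reaction energy in electronic energy between the reactant and the product, each at its lowest located minimum at ωB97M-V/def2-TZVP//B3LYP-D3(BJ)/def2-SVP in the gas phase for the tert-butyl member, -4.3 kcal/mol, is lower than that for the trimethoxysilyl member, -1.9 kcal/mol.

The geometries come with barriers of their own: the barrier in electronic energy above the reactant at its lowest located minimum at B3LYP-D3(BJ)/def2-SVP in the gas phase for the tert-butyl member, 18.9 kcal/mol, and that for the trimethoxysilyl member, 18.0 kcal/mol, are about the same.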